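Look at the reactant `C=C(NC)/C(C)=N/N` with me, and then at the same molecule with labels on the reacting atoms, `C=[C:9](/[C:4](C)=[N:8]/N)[NH:3]C`. What sits where? C9 carries a terminal methylene group, the methylamino nitrogen N3 and the carbon C4. C4 bears a methyl group and is double-bonded to N8, and N8 in turn holds an amino group. Four atoms matter to you here: N3, C9, C4 and N8.

Now read the product, `C=[C:9]=[C:4](C)[N:8](N)[NH:3]C`. What has happened to the methylamino group? It has left carbon and arrived on nitrogen. In the language of bonds, N3-C9 breaks and N3-N8 forms. Around them the drawing adjusts: C4-C9 rises to a double bond, and C4-N8 drops to a single bond. C9 now stands between two double bonds, and N8 carries two nitrogen neighbours as well as C4.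

What does the saddle point look like? The reacting atoms form a ring of four atoms there, N3, C9, C4 and N8. The saddle point and the minima on both sides of it were optimised at B3LYP-D3(BJ)/def2-SVP, and every other level you meet below is a single point on those structures.

Two questions are open. How high is the barrier of this migration? And by how much does that number differ when another level evaluates the same structures?

A word on conventions comes before any energy: what follows is electronic energy at B3LYP-D3(BJ)/def2-SVP in the gas phase wherever nothing else is named, with each barrier counted from the minimum at the reactant end of the path.

For the height, the calculation finds that, with the saddle point and the minima on both sides kept as optimised at B3LYP-D3(BJ)/def2-SVP, the barrier in electronic energy above the minimum at the reactant end of the path in the gas phase comes to 87.4 kcal/mol at B3LYP-D3(BJ)/def2-SVP, 87.7 kcal/mol at B3LYP/def2-SVP and 86.4 kcal/mol at ωB97M-V/def2-TZVP.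

That leaves the shift against the geometry's own level, and you get it for the level that shares its basis set: in electronic energy in the gas phase, the change from B3LYP-D3(BJ)/def2-SVP to B3LYP/def2-SVP//B3LYP-D3(BJ)/def2-SVP moves the barrier, counted from the minimum at the reactant end of the path, by 0.3 kcal/mol, which counts as about the same.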